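Question: which numbers can be quoted as the barrier for the ring closure of `C=C(Cl)C=O` with `C=C(OC)OC`, and how do they differ?

Read the structures as drawn. In `Cl[C:2](=[CH2:8])[CH:7]=[O:5]` the chlorine sits on C2, which carries the methylene C8 on one side and the aldehyde carbon C7, with its oxygen O5, on the other. In `CO[C:3](OC)=[CH2:1]` both methoxy groups sit on C3, next to the methylene C1. The new bonds are C8-C3 and O5-C1, and they give the six-membered ring of `CO[C:3]1(OC)[CH2:1][O:5][CH:7]=[C:2](Cl)[CH2:8]1`, in which C3 keeps both methoxy groups and C2 keeps its chlorine.

The forecaster reasoned that the two methoxy groups push electron density onto C1 and that chlorine and carbonyl group lower the empty orbital of the other partner. It reasoned that so well paired a couple should cross an unusually easy barrier. For the reaction energy the forecaster argued that two pi bonds are traded for two sigma bonds, and it expected an unstrained ring and a clear release of energy.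

A convention comes before any number: energies are given in electronic energy at ωB97M-V/def2-TZVP//B3LYP-D3(BJ)/def2-SVP in the gas phase, unless something else is named, and a barrier is counted from the separated molecules. On that footing the saddle point stands for a 35.8 kcal/mol barrier in electronic energy above the separated molecules at ωB97M-V/def2-TZVP//B3LYP-D3(BJ)/def2-SVP in the gas phase. The blind forecast of 16.0 kcal/mol for the barrier in electronic energy above the separated molecules at ωB97M-V/def2-TZVP//B3LYP-D3(BJ)/def2-SVP in the gas phase came out 19.8 kcal/mol too low. The calculation also yields a reaction energy in electronic energy between the separate, relaxed molecules of the two sides at ωB97M-V/def2-TZVP//B3LYP-D3(BJ)/def2-SVP in the gas phase that comes to -30.2 kcal/mol. As for the balance of the two sides, the blind forecast of -31.0 kcal/mol for the reaction energy in electronic energy between the separate, relaxed molecules of the two sides at ωB97M-V/def2-TZVP//B3LYP-D3(BJ)/def2-SVP in the gas phase came out 0.8 kcal/mol too low, which counts as a hit.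

Now the kind of energy. With vibrations included, going from electronic energy to electronic energy with zero-point energy at B3LYP-D3(BJ)/def2-SVP in the gas phase raises the barrier, counted from the separated molecules, by 1.6 kcal/mol. One kind further, going from electronic energy to enthalpy at B3LYP-D3(BJ)/def2-SVP in the gas phase moves the barrier, counted from the separated molecules, by 0.7 kcal/mol, which counts as about the same. The free energy of activation is the free energy of the saddle point minus that of the chosen starting point, thermal and entropic terms included, at a stated standard state. For this step, going from electronic energy to free energy (harmonic, 1 atm) at B3LYP-D3(BJ)/def2-SVP in the gas phase raises the barrier, counted from the separated molecules, by 15.8 kcal/mol. The quoted value at the other standard state is a 49.8 kcal/mol barrier in free energy (harmonic, 1 M) above the separated molecules at ωB97M-V/def2-TZVP//B3LYP-D3(BJ)/def2-SVP in the gas phase. The other treatment of the low modes leaves a 49.8 kcal/mol barrier in free energy (low modes after Grimme, 1 M) above the separated molecules at ωB97M-V/def2-TZVP//B3LYP-D3(BJ)/def2-SVP in the gas phase.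

Finally the starting point of the count. The two partners form a complex, and from it the same saddle point means a 41.4 kcal/mol barrier in electronic energy above the complex of the two partners at ωB97M-V/def2-TZVP//B3LYP-D3(BJ)/def2-SVP in the gas phase.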